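`c1n[cH:4]c([NH2:2])o1`

I read the ring off the drawing. The reactant is `N[c:1]1[o:9][cH:10][n:11][cH:4]1`. It is a ring of five atoms. C1 carries the amino group and sits between O9 and C4. C4 carries a hydrogen and sits next to N11. C10 carries a hydrogen too and lies between N11 and O9.

Now the fork. Channel 5 is `Nc1oc[n:11][cH:4]1>>Nc1[o+]c[nH:11][c-:4]1`: C4-H4 breaks and N11-H4 forms. Channel 4 takes the same hydrogen to the amino nitrogen: C4-H4 breaks and N2-H4 forms. Channel 2 is `N[c:1]1[o:9][cH:10]n[cH:4]1>>N[C:1](=[O:9])[C@@H:4]1N=[CH:10]1`: C10-O9 breaks and C4-C10 forms, giving a ring of three atoms in the product. Channel 3 is `N[c:1]1[o:9][cH:10][n:11][cH:4]1>>N[C:1]([O-:9])=[CH:4][N+:11]#[CH:10]`: C10-O9 breaks and nothing new forms. Channel 1 is `Nc1c[n:11][cH:10]o1>>Nc1c[nH:11][c-:10][o+]1`: C10-H10 breaks and N11-H10 forms.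

What would one say from the structures alone? The forecaster reasoned that the amino group on C1 would push electrons toward O9 and help it leave C10. It thought that channel 3, with one bond breaking and no atom moving a long distance, should have the smallest barrier. Channel 2 should come next, the forecaster argued, since it would also have to close a small ring. Among the hydrogen shifts, the forecaster expected channel 1 to come before the others, because the carbon left behind would have two heteroatom neighbours. Channel 5 should stand above it, with only one such neighbour. The forecaster judged that channel 4 would be highest, since protonating N2 would destroy its donation.

I need energies now, and their convention: barriers are counted from the reactant as the data set optimised it; unless something else is named they are given in electronic energy, in the gas phase, at ωB97X-D3/def2-TZVP. The energies at ωB97X-D3/def2-TZVP are those of the data set of Grambow, Pattanaik and Green; the set checked for each saddle point that the motion of the imaginary mode fits the bonds that change and reports no path followed down from any of them; bond orders, charges and any energy named at B3LYP-D3(BJ)/def2-SVP are ours, on the data set's geometries. On the ranking of the barriers, the blind forecast that the barriers would rise in the order channel 3, channel 2, channel 1, channel 5 and channel 4 does not hold: in rising order of the barrier in electronic energy at ωB97X-D3/def2-TZVP in the gas phase (above the reactant as the data set optimised it): channel 3, 40.8 kcal/mol; channel 1, 70.0 kcal/mol; channel 2, 80.9 kcal/mol; channel 5, 91.2 kcal/mol; channel 4, 95.6 kcal/mol.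

Next I compare two of them directly: the barrier in electronic energy at ωB97X-D3/def2-TZVP in the gas phase (above the reactant as the data set optimised it) of channel 3 lies 29.2 kcal/mol below that of channel 1. No winner is named among these channels: the data set holds further channels from this reactant that are not told here.

I turn to the reaction energies, in rising order of the reaction energy in electronic energy at ωB97X-D3/def2-TZVP in the gas phase (between the two sides as the data set optimised them): channel 2, 23.7 kcal/mol; channel 1, 29.1 kcal/mol; channel 3, 33.9 kcal/mol; channel 5, 48.6 kcal/mol; channel 4, 84.8 kcal/mol.

Now the saddle points, one question at a time. What the bond numbers mean comes in here: charges are IAO charges and bond orders are Wiberg bond orders in the IAO basis, at B3LYP-D3(BJ)/def2-SVP on the data set's geometries. How far has each bond come? In the hydrogen shift to N11 from C4, N11-H4 has made 56% of its change in bond order at the transition state of channel 5, and C4-H4 has made 63% of its change in bond order. In the shift to the amino nitrogen, N2-H4 has made 58% of its change in bond order at the transition state of channel 4, and C4-H4 has made 62% of its change in bond order. For that pair, C4-H4 and N2-H4 are about equally far along at the transition state of channel 4. In the ring contraction, C4-C10 has made 35% of its change in bond order at the transition state of channel 2, and C10-O9 has made 68% of its change in bond order. I note that at the transition state of channel 2, C10-O9 is further along than C4-C10. In the ring opening, C10-O9 has made 80% of its change in bond order at the transition state of channel 3, and the transition state of channel 3 is late. For the shift from C10, at the transition state of channel 1, C10-H10 and N11-H10 are about equally far along, and the transition state of channel 1 is central.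

What charge sits on the carbon that gives up its hydrogen? I find C4 with a charge of -0.39 e at the transition state of channel 5, C4 with a charge of -0.31 e at the transition state of channel 4 and C10 with a charge of -0.06 e at the transition state of channel 1.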